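The bonds to be made and broken can be read off the labelled reaction `COC(=O)C[C:4]#[N+:3][S-:9].C1C[C:5](=[O:7])CCO1>>COC(=O)C[C:4]1=[N:3][S:9][O:7][C:5]12CCOCC2`. As drawn, from left to right, this step is a 1,3-dipolar cycloaddition of a nitrile sulfide to a carbonyl group. This way round is one of two ways in which these two partners could add; calculation alone does not settle which way such partners take in an experiment.

Two bonds form, C4-C5 and S9-O7, and none is drawn as breaking outright; the other changes lie in two multiple bonds. One partner is the nitrile sulfide `COC(=O)C[C:4]#[N+:3][S-:9]`, an open chain of three reacting atoms, C4, N3 and S9. A triple bond joins C4 to N3 and a single bond joins N3 to S9, with the formal positive charge on N3 and the formal negative charge on S9. Beyond the chain, C4 carries a methylene group, which in turn carries a methyl ester group. The other partner is the cyclic ketone `[O:7]=[C:5]1CCOCC1`, a six-membered ring of five carbons and one ring oxygen. The carbonyl carbon C5 stands opposite the ring oxygen, with two methylene groups on each path between them, and its double bond goes to O7. C5 bears no hydrogen. In the product `COC(=O)C[C:4]1=[N:3][S:9][O:7][C:5]12CCOCC2`, a new five-membered ring holds C4, N3, S9, O7 and C5. C4-N3 is drawn there as a double bond, and C5-O7 drops to a single bond. The formal charges are gone: S9 now bears N3 and O7, and C4 bears N3, C5 and the methylene group. C5 is a spiro centre, shared by the new ring and the six-membered ring.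

Both barriers start from the separated molecules; B3LYP-D3(BJ)/def2-SVP is the level of geometries, harmonic frequencies and energies alike; the gases are ideal, 1 atm each, 298.15 K; in this class two molecules meet at the saddle point. Three terms lead from the electronic barrier to the free energy of activation: zero-point energy, thermal enthalpy, and minus the temperature times the entropy, each as a change. This step's barrier goes from 15.3 kcal/mol in electronic energy to 30.3 kcal/mol in free energy: by +15.0 kcal/mol. At the saddle point the two partners travel and tumble as one body; the free motion that is lost shows in the entropy term, +14.6 kcal/mol by itself. Four in five of 52 counted steps of the class show a correction from +12.3 kcal/mol to +15.1 kcal/mol, median +13.8 kcal/mol; this step's correction lies inside that range. The electronic barrier of a further step, raised by 13.8 kcal/mol, estimates the barrier in free energy; the margin, 1.5 kcal/mol, was enough for at least four in five counted steps. Checked on this step itself: 29.1 kcal/mol from the rule, 30.3 kcal/mol from the calculation, a distance of 1.2 kcal/mol, inside the margin.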